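Looking at `CC/[CH:2]=[CH:9]/[CH+]/[CH:4]=[CH:5]/Cl>>CC[C@@H:2]1[CH+:9]C=[CH:4][C@H:5]1Cl`, which bonds have to be made and broken, and what happens to the barrier between two kinds of calculation?

One bond has to be made, C2-C5, and two double bonds have to give way: C2-C9 drops to a single bond, and C4-C5 drops to a single bond. As drawn, from left to right, this step is a 4 pi electrocyclic ring closure of a pentadienyl cation.

Now read the reactant along its chain. It is an open chain of seven carbons with a chlorine at one end. A methyl carbon and a methylene carbon make up the ethyl group on C2, and C2 also carries one hydrogen. C2 is double-bonded to C9, and C9 carries one hydrogen. C9 is joined to an unlabelled carbon that bears one hydrogen and the formal positive charge. That carbon is joined to C4, which also carries one hydrogen. C4 is double-bonded to C5, and C5 carries the chlorine and one hydrogen. Both double bonds are drawn trans. The two reacting ends of the cation are therefore C2, with its ethyl group, and C5, with its chlorine.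

The product is a five-membered carbocycle closed by the new bond C2-C5. Its ring atoms, in order, are C2, C9, the unlabelled carbon, C4 and C5. C2 now bears the ethyl group and one hydrogen, C5 bears the chlorine and one hydrogen, and each is drawn as a stereocentre. The ring has one double bond, between C4 and the unlabelled carbon, and the formal positive charge is drawn on C9.

The geometries come from B3LYP-D3(BJ)/def2-SVP; the barriers, electronic energies in the gas phase, count from the reactant at its lowest located minimum. The barrier of this step: 19.3 kcal/mol at B3LYP-D3(BJ)/def2-SVP; 14.9 kcal/mol at ωB97M-V/def2-TZVP; the move, -4.4 kcal/mol. That move has a median of -2.1 kcal/mol in its class (188 steps computed alike) and runs from -4.1 kcal/mol to -0.4 kcal/mol in eight of ten: this step lies under the lower end of that span. The barrier at B3LYP-D3(BJ)/def2-SVP with the class's median added came within 2.0 kcal/mol of the barrier at ωB97M-V/def2-TZVP in eight of ten or more of these steps: allow for as much on a next step of the class. For this step the sum is 17.2 kcal/mol and the barrier at ωB97M-V/def2-TZVP 14.9 kcal/mol: 2.3 kcal/mol apart, outside the allowance; taken as it is, the barrier at B3LYP-D3(BJ)/def2-SVP misses that at ωB97M-V/def2-TZVP by 4.4 kcal/mol; this step is one of the 188 steps counted.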